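`CC[C:8]#[N+:6][CH2-:1].COC(=O)O[CH:3]=[CH2:2]>>CC[C:8]1=[N:6][CH2:1][CH2:2][C@@H:3]1OC(=O)OC`

`CC[C:8]#[N+:6][CH2-:1].N#CC[CH:3]=[CH2:2]>>CC[C:8]1=[N:6][CH2:1][CH2:2][C@@H:3]1CC#N`

The two reactions drawn here belong to one class: read from left to right, each is a 1,3-dipolar cycloaddition of a nitrile ylide to an alkene.

What stays the same in the methoxycarbonyloxy member and the cyanomethyl member is the nitrile ylide: C8, which carries an ethyl group, is triply bonded to N6, and N6, with a formal positive charge, is singly bonded to the methylene carbon C1, with a formal negative charge. The core of the alkene is also common to both: C3 and C2 are joined by a double bond, C2 is a terminal methylene carbon, and C3 carries one hydrogen and one substituent. In both members the bonds C8-C3 and C1-C2 form, C3-C2 drops to a single bond, C8-N6 drops to a double bond, and no bond breaks as drawn. The one group that is changed sits directly on C3, an atom that gains a bond. In the methoxycarbonyloxy member the alkene is methyl vinyl carbonate, and the group is joined to C3 through an oxygen atom. In the cyanomethyl member the alkene is allyl cyanide, and the group is joined to C3 through a methylene carbon that bears the cyano group. Each product is a five-membered cyclic imine with an ethyl group on its imine carbon and the changed group on the adjacent ring carbon, a stereocentre as drawn.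

Both members' barriers are counted from the separated molecules; the geometries come from B3LYP-D3(BJ)/def2-SVP for both levels; two barriers that lie 1.0 kcal/mol or less apart count as too close to call; the barriers are given in electronic energy, in the gas phase. For the methoxycarbonyloxy member the barrier at M06-2X/def2-TZVP is 4.8 kcal/mol, for the cyanomethyl member it is 3.4 kcal/mol: the two lie 1.4 kcal/mol apart, and the cyanomethyl member has the lower barrier. At ωB97M-V/def2-TZVP the barrier is 4.6 kcal/mol for the methoxycarbonyloxy member and 3.1 kcal/mol for the cyanomethyl member; the cyanomethyl member's is the lower by 1.5 kcal/mol. With the change of level the methoxycarbonyloxy member's barrier moves by -0.2 kcal/mol and the cyanomethyl member's by -0.3 kcal/mol: the gap (the cyanomethyl member's barrier less the methoxycarbonyloxy member's) goes from -1.4 kcal/mol to -1.5 kcal/mol and so moves by 0.1 kcal/mol. Taking the counted pairs of the class together, 102 pairs of 130 reactions, the same change of level moves a barrier by 0.3 kcal/mol in the median and a pair's gap by 0.2 kcal/mol, sizes without sign; eight of ten gaps move by 0.4 kcal/mol or less; 80 of the pairs have a gap that is called at M06-2X/def2-TZVP: at ωB97M-V/def2-TZVP the order is kept in 77 of these, turned round in none and too close to call in 3; the count takes in this pair too. With a further pair of the class in view, the estimate of the gap at ωB97M-V/def2-TZVP is the gap at M06-2X/def2-TZVP, to within 0.4 kcal/mol in eight cases of ten; against a gap's 0.2 kcal/mol, a barrier's own median move is 0.3 kcal/mol: more, but not twice as much; none of these numbers says how accurate either level is. With 0.1 kcal/mol, the move of this pair's gap lies within the allowance of 0.4 kcal/mol; the cyanomethyl member has the lower barrier at M06-2X/def2-TZVP and at ωB97M-V/def2-TZVP alike: the order holds.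

How often such an estimate holds was counted on some computed cases of the class; for further cases it may hold less often.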